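`[Pd:4]([Br:3])(<-[C:1]1N(C=CN1c1c(cccc1C(C)C)C(C)C)c1c(cccc1C(C)C)C(C)C)[C@H:5](C(=O)OC)[CH2:6]c1ccccc1-c1nc(C(NO)=O)co1`

Next to Pd4 sit C1, the ring carbon between the nitrogens, then Br3, and C5, which carries a methyl ester; bonded to C5 is C6, which holds H6 and an aryl ring. Here is the step: `[Pd:4]([Br:3])(<-[C:1]1N(C=CN1c1c(cccc1C(C)C)C(C)C)c1c(cccc1C(C)C)C(C)C)[C@H:5](C(=O)OC)[CH2:6]c1ccccc1-c1nc(C(NO)=O)co1>>[PdH:4]<-1([Br:3])(<-[C:1]2N(c3c(C(C)C)cccc3C(C)C)C=CN2c2c(cccc2C(C)C)C(C)C)<-[CH:5](=[CH:6]1c1c(-c2nc(C(NO)=O)co2)cccc1)C(=O)OC`.

The step is a beta-hydride elimination at palladium. In the starting complex Pd4 carries a bis(diisopropylphenyl) imidazolylidene carbene and bromide. The source of energies and structures is OrbMol v2, which is a neural network potential. Far from the metal, the aryl ring on C6 carries an oxazole with a hydroxamic acid arm. The drawing leaves it out, but at the start H6 and C6 are already held by Pd4, an agostic contact. By the drawing, Pd4-H6 forms, and C6-H6 breaks; C6 joins Pd4 as part of the bound alkene. This is one step of the cycle, from a complex treated as formed. A blind forecast had the drawing, the type of step and a note on the start to go on, and no number.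

The forecaster took the start as primed, with the agostic contact having stretched C6-H6 and parked the hydrogen by the metal, and pictured a short slide of H6 from carbon to palladium as C5-C6 swung into a side-on hold. C5 lay opposite the strongly donating carbene, the forecaster reasoned, which left Pd4-C5 long and weak and ready to turn into an alkene contact. H6 was placed opposite bromide, judged a good seat for a new hydride as bromide pushes back only weakly, and the flanking aryl groups of the carbene were thought to add little strain, apart from a slight rotation of the aryl on C6. The ester and the aryl were both seen as conjugating with the forming double bond, leaving an electron-poor alkene that accepted electrons from the metal well and eased both the product and the saddle point, while the oxazole and hydroxamic arm stayed spectators. In the gas phase, the forecaster reckoned, the lost agostic contact was about repaid by a strong metal-hydride bond and the alkene hold, which pointed to a step near thermoneutral and slightly uphill. The barrier was pegged as very low, with a late saddle point in which the metal-hydrogen distance was already near its final value and the carbon-hydrogen bond largely broken.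

Now the calculated path, and H6 comes first. C6-H6 is 1.23 Å in the first minimum and 1.65 Å in the transition structure. The guess for C6-H6 in the transition state, 1.47 Å, was 0.18 Å too short. Pd4-H6 is 1.56 Å in the transition state and 1.53 Å in the second minimum. The guess for Pd4-H6 at the saddle point, 1.60 Å, turned out 0.04 Å too long.

Next come the heavy atoms, both the alkene carbons and the ligands that stay on Pd4. Pd4-C6 passes from 2.27 Å in the first minimum to 2.22 Å at the saddle. Pd4-C5 runs from 2.04 Å in the first minimum to 2.12 Å at the transition state and to 2.24 Å in the second minimum. C5-C6 runs from 1.48 Å through 1.41 Å in the transition state to 1.36 Å. Pd4-C1 is 2.06 Å in the first minimum, 2.03 Å in the transition state and 1.99 Å in the second minimum. Pd4-Br3 is 2.43 Å in the first minimum, 2.49 Å at the transition state and 2.55 Å in the second minimum. Then the end form, with H6 and the alkene both on Pd4. At the start C5 stands across Pd4 from C1, at the end the former H6 from Br3, and no rearranged form was examined. At the end the two groups on the bound alkene stand on opposite sides of the double bond.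

OrbMol v2 imitates ωB97M-V/def2-TZVPD, and a small network trained at this level on like steps corrected the electronic energies. Now the energies. Counting starts at the starting form, with gas-phase electronic energy. The path passes through a saddle point 2.0 kcal/mol above the start. The barrier comes from one initial conformer. On the barrier the forecaster named 4.5 kcal/mol, which is 2.5 kcal/mol too high. The second minimum sits 4.1 kcal/mol below the first. The guess for end minus start, 2.0 kcal/mol, lay 6.1 kcal/mol too high. For the margin of these notes: in one direction, forward or back, the barrier lies near the method's error. Beside it goes this: the electronic energies hold no zero-point energy, and a hydrogen moves in this step.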